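`CO[C:6]1=[C:2](C2OCCO2)[C@H:1]2CC[C@@H:7]1[C:3]2=[O:8]>>CO[C:6]1=[CH:7]CC[CH:1]=[C:2]1C1OCCO1.[C-:3]#[O+:8]`

`CO[C:6]1=[C:2](C=O)[C@H:1]2CC[C@@H:7]1[C:3]2=[O:8]>>CO[C:6]1=[CH:7]CC[CH:1]=[C:2]1C=O.[C-:3]#[O+:8]`

The two reactions shown share their class: either one, taken from left to right as drawn, is a cheletropic loss of carbon monoxide from a cyclic ketone to a diene.

Both the 1,3-dioxolan-2-yl member and the formyl member start from the same frame: a six-membered carbon ring spanned by a one-carbon ketone bridge, with a methoxy group on the ring's double bond. In that frame the ketone carbon C3, double-bonded to O8, joins the bridgehead carbons C1 and C7, and the ring double bond runs between C2 and C6, with the methoxy group on C6. The left-hand side of each reaction is this one bridged ketone. The right-hand side is two molecules: a ring diene and carbon monoxide, which is C3 and O8. C1-C3 and C7-C3 both break, and C3 has no bond to the ring on the right. C1-C2 rises to a double bond, C6-C7 rises to a double bond, and C2-C6 drops to a single bond. C3-O8 is double on the left and triple on the right.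

In the 1,3-dioxolan-2-yl member the group on C2 is the 1,3-dioxolan-2-yl group, bound through its carbon between the two oxygens; in the formyl member it is the formyl group, bound through its carbon. On the left-hand side this group sits on a carbon of the ring double bond, next to C1, which carries a bond that breaks. On the right-hand side it is on C2 again, at the end of the double bond to C1 and next to C6.

Only the level changes; the reaction energies stay electronic and in the gas phase; for both members the reaction energy is taken between the separate, relaxed molecules of the two sides, right-hand side less left-hand side; the structures of reactants and products were optimised once, at B3LYP-D3(BJ)/def2-SVP, and both levels use them; lower means more negative or less positive, and a lower member is named only where the two differ by more than 1.0 kcal/mol. At B3LYP/def2-SVP the reaction energy of the 1,3-dioxolan-2-yl member is 5.7 kcal/mol and that of the formyl member 8.3 kcal/mol: the 1,3-dioxolan-2-yl member is lower in reaction energy by 2.6 kcal/mol. The 1,3-dioxolan-2-yl member has a reaction energy of 9.1 kcal/mol at B3LYP-D3(BJ)/def2-SVP, the formyl member one of 12.8 kcal/mol; the 1,3-dioxolan-2-yl member's reaction energy is the lower of the two, by 3.7 kcal/mol. The difference, the formyl member's reaction energy less the 1,3-dioxolan-2-yl member's, is itself a reaction energy: that of a formal exchange, the formyl member's reaction run forwards and the 1,3-dioxolan-2-yl member's run backwards. Between B3LYP/def2-SVP and B3LYP-D3(BJ)/def2-SVP the shifts in reaction energy are +3.4 kcal/mol for the 1,3-dioxolan-2-yl member, +4.5 kcal/mol for the formyl member; with its sign, the difference is +2.6 kcal/mol before and +3.7 kcal/mol after the change, 1.1 kcal/mol apart. The count for this class covers 320 pairs built from 264 reactions: 0.2 kcal/mol is the median size of a difference's change, 3.9 kcal/mol that of a reaction energy's shift; in eight pairs out of ten the change is 0.4 kcal/mol or less; of 192 pairs with a lower member at B3LYP/def2-SVP, that member is still the lower at B3LYP-D3(BJ)/def2-SVP in 178, the other one in none, and the call is too close in 14; this pair was itself counted. In the case of one more pair from this class, take the difference at B3LYP-D3(BJ)/def2-SVP to be its value at B3LYP/def2-SVP: within 0.4 kcal/mol of that value eight times out of ten; the ranking is kept in 178 of 192 ranked pairs; for a single reaction energy the median shift is 3.9 kcal/mol, two times the difference's 0.2 kcal/mol or more; agreement between the two settings is counted; the accuracy of either level is a separate matter. Carried over unchanged, this pair's difference would be off by 1.1 kcal/mol, outside the 0.4 kcal/mol allowed; at B3LYP/def2-SVP as at B3LYP-D3(BJ)/def2-SVP, the lower reaction energy belongs to the 1,3-dioxolan-2-yl member.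

How often such an estimate holds was counted on some computed cases of the class; for further cases it may hold less often.

B3LYP-D3(BJ)/def2-SVP puts the reaction energies too high: on the same geometries ωB97M-V/def2-TZVP gives +5.7 kcal/mol for the 1,3-dioxolan-2-yl member and +7.5 kcal/mol for the formyl member.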